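Student: Which groups sit at the reacting atoms when this diazo compound meets this alkyne, and which bonds change?

Tutor: The groups at the reacting atoms come straight off the drawing: `[CH2:2]=[N+:4]=[N-:5].Brc1ccc(C[C:8]#[CH:7])cc1>>Brc1ccc(C[C:8]2=[CH:7][N:5]=[N:4][CH2:2]2)cc1`. The step drawn here, read from left to right, is a 1,3-dipolar cycloaddition of a diazo compound to an alkyne.

On the left stands diazomethane. Its carbon C2 carries two hydrogens and nothing else besides the central nitrogen N4, and N5 is the end of the chain. N4 bears the formal positive charge and N5 the formal negative charge. Next to it stands the alkyne with its triple bond C8-C7. C7 bears one hydrogen. C8 bears a methylene group joined to a benzene ring, and a bromine stands para to that link.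

On the right stands a single molecule with no formal charges. Its five-membered ring is made of C8, C7, N5, N4 and C2, and the methylene group with its bromophenyl ring now hangs on C8 as a side chain of that ring. The new bonds are C2-C8 and N5-C7. No bond is lost outright: C2-N4 drops to a single bond, and C8-C7 is drawn as a double bond on the product side.

All energies are electronic energies in the gas phase; one set of geometries, optimised at B3LYP-D3(BJ)/def2-SVP, serves both levels; a reaction energy is the difference between the separate, relaxed molecules of the two sides. From B3LYP/def2-SVP to B3LYP-D3(BJ)/def2-SVP this step's reaction energy goes from -49.5 kcal/mol to -55.1 kcal/mol; that is a shift of -5.6 kcal/mol. Over 479 counted steps of this class, the same change of level shifts the reaction energy by -7.3 kcal/mol in the median, by -9.5 kcal/mol to -5.5 kcal/mol in eight of ten; this step, one of those counted, lies inside that span. On a further step of the class, the class's rule gives that step's reaction energy at B3LYP-D3(BJ)/def2-SVP as the one at B3LYP/def2-SVP less 7.3 kcal/mol, with a margin of 2.2 kcal/mol, as far as that span reaches from the median; the margin is on the shift between the two levels alone, not on how accurate either level is. Worked on this step, -49.5 kcal/mol less 7.3 kcal/mol makes -56.8 kcal/mol; at B3LYP-D3(BJ)/def2-SVP the calculation gives -55.1 kcal/mol, a gap of 1.7 kcal/mol, inside the margin.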